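`C/[C:1](O)=[C:3](\N)[CH2:6][CH:9]=O`

C1-C9 forms and C6-C9 breaks. That is the whole job, and I start there. The reactant is `C/[C:1](O)=[C:3](\N)[CH2:6][CH:9]=O`. The formyl carbon C9 hangs on the methylene carbon C6. C6 is bonded to C3, the carbon with the amino group. C3 is double-bonded to C1, the carbon with the hydroxyl and the methyl group.

I follow the formyl group. It leaves C6 and lands on C1. In the drawn structures C1-C3 drops to a single bond. C6-C3 rises to a double bond. The product is `C[C@@:1](O)([CH:9]=O)[C:3](N)=[CH2:6]`. C1 now carries four different groups: methyl, hydroxyl, formyl and the aminovinyl unit. C6 has become a terminal methylene end.

Which atoms take part at the saddle point? C1, C3, C6 and C9. I count them and commit: the reacting atoms form a ring of four atoms at the saddle point. C9 bridges the two ends of the three-carbon chain while it changes partners.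

Now I need energies, and I fix the convention before anything else: energies are given in electronic energy at B3LYP-D3(BJ)/def2-SVP in the gas phase, unless something else is named, and a barrier is counted from the minimum at the reactant end of the path. The saddle point and the minima on both sides were optimised at B3LYP-D3(BJ)/def2-SVP. The other levels are single points on those geometries.

My questions are these. How high is the barrier for this formyl shift? What do the other levels give for it? What does the dispersion term do? Where does the product end of the path lie?

Barriers come before anything else. In the calculation, on the geometries optimised at B3LYP-D3(BJ)/def2-SVP, the saddle point's and those of the minima on both sides, the barrier in electronic energy above the minimum at the reactant end of the path in the gas phase comes to 41.8 kcal/mol at B3LYP-D3(BJ)/def2-SVP, 42.0 kcal/mol at B3LYP/def2-SVP and 41.1 kcal/mol at ωB97M-V/def2-TZVP.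

Next the reaction energies, in the same order of levels. The geometry's own level yields a reaction energy in electronic energy between the minima at the two ends of the path at B3LYP-D3(BJ)/def2-SVP in the gas phase that comes to 1.0 kcal/mol. With the dispersion term left out I get a reaction energy in electronic energy between the minima at the two ends of the path at B3LYP/def2-SVP//B3LYP-D3(BJ)/def2-SVP in the gas phase that comes to 1.6 kcal/mol. The remaining single point has a reaction energy in electronic energy between the minima at the two ends of the path at ωB97M-V/def2-TZVP//B3LYP-D3(BJ)/def2-SVP in the gas phase that comes to -1.4 kcal/mol.

Now the shifts against the geometry's own level. As for dispersion, at B3LYP-D3(BJ)/def2-SVP, in electronic energy, the D3(BJ) dispersion term moves the barrier, counted from the minimum at the reactant end of the path, by 0.2 kcal/mol, which counts as about the same. For the other level, going from B3LYP-D3(BJ)/def2-SVP to ωB97M-V/def2-TZVP//B3LYP-D3(BJ)/def2-SVP, in electronic energy in the gas phase, moves the barrier, counted from the minimum at the reactant end of the path, by 0.7 kcal/mol, which counts as about the same.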